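Start with the drawing: `Cl[C:5][CH2:4]C1OCCO1>>Cl/[CH:5]=[CH:4]/C1OCCO1`. On the left, C5 carries the chlorine and no hydrogen, and C4, right next to it, carries two hydrogens and the ring. That ring has five atoms, two of them oxygens, and both oxygens sit on the ring carbon joined to the chain. The H4-C5 bond forms, the H4-C4 bond breaks, and C4-C5 rises to a double bond.

As drawn, from left to right, this step is a 1,2-shift of hydrogen in a singlet carbene.

How high is the barrier for this step? One saddle point can be quoted as several numbers, so which number goes with which kind of energy? How far does it move between methods on the same geometries, and what happens once a solvent is put around the molecule?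

Unless something else is named, barriers are counted from the reactant at its lowest located minimum and given in electronic energy, in the gas phase, at ωB97M-V/def2-TZVP//B3LYP-D3(BJ)/def2-SVP. The bare electronic energy comes first, and the calculation gives a barrier of 11.0 kcal/mol at ωB97M-V/def2-TZVP//B3LYP-D3(BJ)/def2-SVP in the gas phase, in electronic energy, above the reactant at its lowest located minimum.

Zero-point energy is the vibrational energy that a molecule keeps even in its lowest state. Counting it in, the step has a barrier of 9.0 kcal/mol at ωB97M-V/def2-TZVP//B3LYP-D3(BJ)/def2-SVP in the gas phase, in electronic energy with zero-point energy, above the reactant at its lowest located minimum. Enthalpy is the next kind to look at, and here the step stands at a barrier of 8.8 kcal/mol at ωB97M-V/def2-TZVP//B3LYP-D3(BJ)/def2-SVP in the gas phase, in enthalpy, above the reactant at its lowest located minimum. Free energy comes after that, where the plain harmonic treatment brings a barrier of 9.5 kcal/mol at ωB97M-V/def2-TZVP//B3LYP-D3(BJ)/def2-SVP in the gas phase, in free energy (harmonic, 1 atm), above the reactant at its lowest located minimum. Treating the low modes after Grimme, the step arrives at a barrier of 9.2 kcal/mol at ωB97M-V/def2-TZVP//B3LYP-D3(BJ)/def2-SVP in the gas phase, in free energy (low modes after Grimme, 1 atm), above the reactant at its lowest located minimum. Now take the other standard state. The harmonic treatment there yields a barrier of 9.5 kcal/mol at ωB97M-V/def2-TZVP//B3LYP-D3(BJ)/def2-SVP in the gas phase, in free energy (harmonic, 1 M), above the reactant at its lowest located minimum. The low-mode treatment there yields a barrier of 9.2 kcal/mol at ωB97M-V/def2-TZVP//B3LYP-D3(BJ)/def2-SVP in the gas phase, in free energy (low modes after Grimme, 1 M), above the reactant at its lowest located minimum.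

Next, the same geometries go to other methods. The barrier in electronic energy above the reactant at its lowest located minimum in the gas phase, always with the saddle point and the minima on both sides as optimised at B3LYP-D3(BJ)/def2-SVP, comes to 12.0 kcal/mol at B3LYP-D3(BJ)/def2-SVP, 13.5 kcal/mol at B3LYP-D3(BJ)/6-31G(d), 10.3 kcal/mol at M06-2X/6-311+G(d,p), 10.0 kcal/mol at PBE0-D3(BJ)/def2-SVP and 11.0 kcal/mol at ωB97M-V/def2-TZVP. Keeping the functional and swapping the basis set, set against B3LYP-D3(BJ)/def2-SVP, B3LYP-D3(BJ)/6-31G(d)//B3LYP-D3(BJ)/def2-SVP raises the barrier, counted from the reactant at its lowest located minimum, by 1.5 kcal/mol; both barriers are in electronic energy in the gas phase. Moving to another functional and another basis set, set against B3LYP-D3(BJ)/def2-SVP, M06-2X/6-311+G(d,p)//B3LYP-D3(BJ)/def2-SVP lowers the barrier, counted from the reactant at its lowest located minimum, by 1.7 kcal/mol; both barriers are in electronic energy in the gas phase. Staying with the original basis set and changing the functional, set against B3LYP-D3(BJ)/def2-SVP, PBE0-D3(BJ)/def2-SVP//B3LYP-D3(BJ)/def2-SVP lowers the barrier, counted from the reactant at its lowest located minimum, by 2.0 kcal/mol; both barriers are in electronic energy in the gas phase.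

What about a solvent around the molecule? Going from the gas phase to a conductor-like polarizable continuum model of toluene at B3LYP-D3(BJ)/def2-SVP, in electronic energy, moves the barrier, counted from the reactant at its lowest located minimum, by 0.5 kcal/mol: the two values count as about the same. With the second model of toluene, going from the gas phase to the SMD (solvation model based on density) continuum model of toluene at B3LYP-D3(BJ)/def2-SVP, in electronic energy, moves the barrier, counted from the reactant at its lowest located minimum, by 0.9 kcal/mol: the two values count as about the same. For acetonitrile, going from the gas phase to the SMD (solvation model based on density) continuum model of acetonitrile at B3LYP-D3(BJ)/def2-SVP, in electronic energy, lowers the barrier, counted from the reactant at its lowest located minimum, by 1.6 kcal/mol.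

Where does the step lead? The step carries a -60.0 kcal/mol reaction energy at B3LYP-D3(BJ)/def2-SVP in the gas phase, in electronic energy, between the minima at the two ends of the path. The same path shows a -57.6 kcal/mol reaction energy at ωB97M-V/def2-TZVP//B3LYP-D3(BJ)/def2-SVP in the gas phase, in electronic energy, between the minima at the two ends of the path.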